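Let's begin with what the forecaster had in front of it. It could see the structures, the bonds that change, the level, the medium and the question asked. It could see no number from the calculation. You start from the same place: `C[Si](C)(C)[N:9]=[N+:4]=[N-:5].Clc1cccc([C:7]#[CH:1])c1>>C[Si](C)(C)[n:9]1[n:4][n:5][cH:1][c:7]1-c1cccc(Cl)c1`.

The step drawn here, read from left to right, is a 1,3-dipolar cycloaddition of an azide to an alkyne.

Partner A is `C[Si](C)(C)[N:9]=[N+:4]=[N-:5]`, which bears N4, N5 and N9, and partner B is `[CH:1]#[C:7]c1cccc(Cl)c1`, which bears C1 and C7.

Read the structures with me. N9 carries the trimethylsilyl group, N4 sits in the middle of the chain, and N5 is the bare end. On the other molecule, C1 bears a hydrogen and C7 bears the chlorophenyl ring. Which atoms must meet? N9 meets C7 and N5 meets C1, so two new bonds form and a ring closes. Count its atoms in the product: N9, N4, N5, C1 and C7 make a ring of five, and the silyl group and the aryl ring stand on neighbouring ring atoms.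

What would you forecast from that alone? The forecaster reasoned that joining the two substituted ends would put the silyl group beside the aryl ring. It expected N9-C7 to stay the longer contact at the transition state. It expected N5-C1 to be the shorter contact, between the bare nitrogen end and the carbon that bears only a hydrogen. The forecaster mistook the terminal nitrogen for the more nucleophilic end, which in an azide is the substituted nitrogen, and it reasoned that the terminal carbon would be the more accessible one. The forecaster thought that this pairing of ends would push the barrier up somewhat, and it thought that the silyl group would pull it down slightly. The forecaster judged that a strongly exothermic reaction should have no late transition state, and it judged that the bond formation needed would keep the saddle point central. The forecaster guessed a figure for the barrier and for each length.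

Now open the calculation. The setting, unless another is named: electronic energy, ωB97M-V/def2-TZVP//B3LYP-D3(BJ)/def2-SVP, the gas phase, with a barrier measured from the complex of the two partners. How many stages are there? The path has a single stage.

How high is the climb? Begin with the cost of bringing the two partners into shape. The electronic distortion energy of partner A at B3LYP-D3(BJ)/def2-SVP in the gas phase, 22.1 kcal/mol, is larger than that of partner B, 9.5 kcal/mol. The answering term is an electronic interaction energy of -18.2 kcal/mol between the two distorted partners at the transition state at B3LYP-D3(BJ)/def2-SVP in the gas phase. A first figure for the climb is a barrier of 13.5 kcal/mol above the separated molecules, in electronic energy at B3LYP-D3(BJ)/def2-SVP in the gas phase. Return now to the main setting. There the climb comes out as a barrier of 26.2 kcal/mol above the complex of the two partners, in electronic energy at ωB97M-V/def2-TZVP//B3LYP-D3(BJ)/def2-SVP in the gas phase. The blind forecast of 25.0 kcal/mol for the barrier in electronic energy above the complex of the two partners at ωB97M-V/def2-TZVP//B3LYP-D3(BJ)/def2-SVP in the gas phase lies 1.2 kcal/mol under the calculated value and counts as a hit.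

Next, the lengths, one bond at a time. The finished ring has an N9-C7 distance of 1.37 Å at the product end of the path, and the optimised saddle point has an N9-C7 distance of 2.21 Å at the transition state. The forecast of 2.35 Å for N9-C7 is 0.14 Å longer than the calculated value and counts as a hit. For the other new bond, the ring has an N5-C1 distance of 1.36 Å at the product end of the path, and the saddle point has an N5-C1 distance of 2.06 Å at the transition state. The forecast of 2.15 Å for N5-C1 is 0.09 Å longer than the calculated value and counts as a hit.

How far have the bonds come at the saddle point? Charges are IAO charges and bond orders are Wiberg bond orders in the IAO basis, at B3LYP-D3(BJ)/def2-SVP. The bond order of N5-C1 at the transition state, 0.37, is larger than that of N9-C7, 0.28. N9-C7 stands at 22% of its change in bond order at the transition state, and N5-C1 stands at 27% of its change in bond order. On average the two forming bonds stand at 25% of their change in bond order. The calculation also has a synchronicity of 0.90 at the transition state. And what of the bonds inside each partner? The optimised structure has an N9-N4 bond order of 1.52 at the transition state, an N4-N5 bond order of 2.06 and a C7-C1 bond order of 2.46. So where on the path does the saddle point stand? The blind forecast that the transition state would be central does not hold: the saddle point is early.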